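`CC[C:5]1(CC)[N:4]=[N:9][C:2](CC#N)(CC#N)[S:1]1`

I read the drawing before anything else. Two ethyl groups sit on C5. Two cyanomethyl groups sit on C2. The ring of the reactant has five atoms. S1 links C2 and C5, C5 is bonded to N4, C2 is bonded to N9, and a double bond joins N4 and N9. The whole step as drawn: `CC[C:5]1(CC)[N:4]=[N:9][C:2](CC#N)(CC#N)[S:1]1>>CC[C:5](CC)=[S+:1][C-:2](CC#N)CC#N.[N:4]#[N:9]`. I commit to the count: two bonds break, C5-N4 and N9-C2. The two nitrogens leave as `[N:4]#[N:9]`, and N4-N9 is drawn triple there. C5-S1 rises to a double bond in `CC[C:5](CC)=[S+:1][C-:2](CC#N)CC#N`, where S1 carries a formal positive charge and C2 a formal negative one. As drawn, from left to right, this step is a loss of dinitrogen from a 2,5-dihydro-1,3,4-thiadiazole to a reactive thiocarbonyl ylide, which goes on to a thiirane in the Barton-Kellogg olefination.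

Now I list what is open. How high is the saddle point? What happens to that number when I change the kind of energy? What happens when I keep the geometries and change the level? Where does the step end?

I fix my convention now: energies are given in electronic energy at ωB97M-V/def2-TZVP//B3LYP-D3(BJ)/def2-SVP in the gas phase and a barrier is counted from the reactant at its lowest located minimum, unless something else is named. On that footing, the climb comes to a barrier of 38.0 kcal/mol at ωB97M-V/def2-TZVP//B3LYP-D3(BJ)/def2-SVP in the gas phase, in electronic energy, above the reactant at its lowest located minimum. I take the kinds of energy in turn. Zero-point energy goes in, and I have a barrier of 35.3 kcal/mol at ωB97M-V/def2-TZVP//B3LYP-D3(BJ)/def2-SVP in the gas phase, in electronic energy with zero-point energy, above the reactant at its lowest located minimum. Enthalpy is next, with a barrier of 35.9 kcal/mol at ωB97M-V/def2-TZVP//B3LYP-D3(BJ)/def2-SVP in the gas phase, in enthalpy, above the reactant at its lowest located minimum. For free energy I write down a barrier of 34.0 kcal/mol at ωB97M-V/def2-TZVP//B3LYP-D3(BJ)/def2-SVP in the gas phase, in free energy (harmonic, 1 atm), above the reactant at its lowest located minimum. I switch the treatment of the low modes and note a barrier of 34.6 kcal/mol at ωB97M-V/def2-TZVP//B3LYP-D3(BJ)/def2-SVP in the gas phase, in free energy (low modes after Grimme, 1 atm), above the reactant at its lowest located minimum. A free energy's standard state names the fixed concentration, or for a gas the fixed pressure, at which each species is counted. Switching the standard state of the harmonic value, I note a barrier of 34.0 kcal/mol at ωB97M-V/def2-TZVP//B3LYP-D3(BJ)/def2-SVP in the gas phase, in free energy (harmonic, 1 M), above the reactant at its lowest located minimum. The same switch with the low modes treated after Grimme brings a barrier of 34.6 kcal/mol at ωB97M-V/def2-TZVP//B3LYP-D3(BJ)/def2-SVP in the gas phase, in free energy (low modes after Grimme, 1 M), above the reactant at its lowest located minimum.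

Now the level. I hold the geometries still. On the geometries optimised at B3LYP-D3(BJ)/def2-SVP, the saddle point's and those of the minima on both sides, the barrier in electronic energy above the reactant at its lowest located minimum in the gas phase comes to 33.7 kcal/mol at B3LYP-D3(BJ)/def2-SVP, 32.7 kcal/mol at B3LYP/6-31G(d), 33.0 kcal/mol at B3LYP-D3(BJ)/6-31G(d), 40.2 kcal/mol at M06-2X/6-31G(d) and 38.0 kcal/mol at ωB97M-V/def2-TZVP. I set the others against the geometry's own level, one at a time. Going from B3LYP-D3(BJ)/def2-SVP to B3LYP/6-31G(d)//B3LYP-D3(BJ)/def2-SVP, in electronic energy in the gas phase, moves the barrier, counted from the reactant at its lowest located minimum, by 1.0 kcal/mol: the two values count as about the same. Next, going from B3LYP-D3(BJ)/def2-SVP to B3LYP-D3(BJ)/6-31G(d)//B3LYP-D3(BJ)/def2-SVP, in electronic energy in the gas phase, moves the barrier, counted from the reactant at its lowest located minimum, by 0.7 kcal/mol: the two values count as about the same. Then, going from B3LYP-D3(BJ)/def2-SVP to M06-2X/6-31G(d)//B3LYP-D3(BJ)/def2-SVP, in electronic energy in the gas phase, raises the barrier, counted from the reactant at its lowest located minimum, by 6.5 kcal/mol.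

That leaves the end of the path. The step has a reaction energy of 12.5 kcal/mol at ωB97M-V/def2-TZVP//B3LYP-D3(BJ)/def2-SVP in the gas phase, in electronic energy, between the minima at the two ends of the path. It also has a reaction energy of 14.9 kcal/mol at B3LYP-D3(BJ)/def2-SVP in the gas phase, in electronic energy, between the minima at the two ends of the path.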